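How high is the barrier for the hydrogen shift in this nickel alkyl? The drawing gives the step: `[Ni:1](<-[C:2]1N(c2c(C)cc(C)cc2C)C=CN1c1c(C)cc(C)cc1C)([CH2:4][CH2:3]c1ccc(-c2cc(-c3sccc3)nc(-c3ccc(C)cc3)c2)o1)[Br:5]>>[NiH:1]<-1(<-[CH2:4]=[CH:3]1c1oc(cc1)-c1cc(nc(c1)-c1ccc(cc1)C)-c1cccs1)([Br:5])<-[C:2]1N(c2c(cc(cc2C)C)C)C=CN1c1c(cc(cc1C)C)C`. The step is a beta-hydride elimination at nickel. The carbon chain C4-C3 is bonded to Ni1 through C4, and C3 carries a furan ring; that ring is bonded to a pyridine ring, which bears a thiophene ring and a methylphenyl group. The ligands on Ni1 at the start include a dimesityl imidazolylidene carbene and bromide. The energies and geometries were taken from OrbMol v2 (a neural network potential). By the drawing, Ni1-H3 forms, and C3-H3 breaks; C3 joins Ni1 as part of the bound alkene. Though it is not drawn, at the start H3 and C3 are already held by Ni1, an agostic contact.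

The forecaster had the structures, the type of step, the method and a remark on the start, but no number. It read the start as a nickel alkyl in which the C3-H3 contact already filled the open site, and it judged the hard part of the approach already paid for. The barrier, it reasoned, covered only the stretching of a weakened agostic bond, with no vacant site to open and no ligand to lose. It placed C4 opposite the carbene and the agostic hydrogen opposite the bromide, with the hydride ending across from the weak bromide, the alkene staying opposite the carbene, and no isomerisation needed. Nickel's compact, electrophilic centre, it thought, held such a contact tightly and took up hydrogen readily, which pointed to a small barrier. The mesityl wings were judged to press on the site a little without separating the start from the saddle point. The furyl group on C3 seemed able to carry developing positive character and to share its electrons with the new alkene, while the weaker hold on a substituted alkene and the loss of a strong agostic contact placed the end slightly above the start. It pictured a late saddle point, close in energy to the end, with Ni1-H3 almost a full hydride bond and C3-H3 largely broken.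

The calculation gives the following account. OrbMol v2 was fitted to ωB97M-V/def2-TZVPD, and a small network taught at that level on similar steps corrected the electronic energies. All three points were computed with paired spins, as a singlet. The zero is the starting minimum, with gas-phase electronic energy. The path passes through a saddle point 4.1 kcal/mol above the start. The path began from a single starting conformer. The end lies 1.5 kcal/mol above the start. One barrier of the step, forward or back, lies near the method's error. Zero-point energy is left out of the electronic energies, while a hydrogen moves in this step. The forecast can now be set against these energies. On the barrier the forecaster offered 5.0 kcal/mol, which is 0.9 kcal/mol too high. For the end minus the start the guess came to 3.0 kcal/mol, 1.5 kcal/mol too high.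

The geometry begins with the atoms around the moving hydrogen. C3-H3 is 1.21 Å at the start, and the saddle-point length of C3-H3 is left out, as the method fixes it less well. Ni1-C3 is 2.12 Å at the start. Ni1-C4 is 1.89 Å at the start and 2.01 Å at the saddle. C4-C3 goes from 1.49 Å through 1.40 Å at the saddle to 1.36 Å. The framework around the metal follows. At the start Ni1-C2 is 1.96 Å, at the transition state 1.91 Å, at the end 1.87 Å. Ni1-Br5 runs from 2.30 Å at the start to 2.37 Å at the saddle point and to 2.40 Å at the end. The angle C4-Ni1-Br5 reads 92° in the transition structure, against 97° at the start and 88° at the end. On Ni1, C4 lies opposite C2 at the start and the former H3 opposite Br5 at the end, and no rearranged form was calculated. The last test concerns the contact that the forecast singled out. At the start Ni1-H3 is 1.64 Å, at the transition state 1.44 Å, at the end 1.44 Å; the forecast of 1.48 Å for Ni1-H3 in the transition state was 0.04 Å too long.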